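This case concerns the reaction `C[C:3](=[C:2]=O)[CH3:8].O=[C:7]=[NH:4]>>C[C:3]([C:2](=O)[C:7](=O)[NH2:4])=[CH2:8]`; partner A is `C[C:3]([CH3:8])=[C:2]=O`, which bears H8, C2, C3 and C8, and partner B is `[NH:4]=[C:7]=O`, which bears N4 and C7.

The forecaster thought at once of an ene-type pericyclic process. Partner A should pass H8 from C8 to N4 in that picture, and C2 should bond to C7 in the same motion. The forecaster judged the polarity to be imperfect. It reasoned that C7 would be a strongly electrophilic site. It argued that the natural nucleophilic site of partner A would be C3, so that the new carbon-carbon bond would have to form at an electron-poor C2. The forecaster expected the conversion of two cumulenes into two carbonyls to supply the driving force, but it expected that a methyl carbon-hydrogen bond would still have to break, mistaking this allylic bond for an unactivated one. It reasoned that the polarity mismatch should push the barrier upward. The forecaster pictured H8 roughly midway between C8 and N4. The C8-H8 bond should be clearly stretched, and the N4-H8 bond should be long but clearly forming. The forecaster concluded that the transition state should be central, since the hydrogen would be shared about equally.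

The drawn structures fix the bookkeeping. Two bonds form, C2-C7 and N4-H8, and one breaks, C8-H8. In the same step C2-C3 drops to a single bond, C3-C8 rises to a double bond and C7-N4 drops to a single bond. The product carries a ketone at C2, an amide at C7 and a methylene end at C8.

The motion across the saddle point comes with a single imaginary frequency of 1566i cm-1, and the path runs in one stage. Within that mode, of the stretching of the three forming and breaking bonds in the imaginary mode, N4-H8 makes up 52%, and of the stretching of the three forming and breaking bonds in the imaginary mode, C8-H8 makes up 47%. For the new carbon-carbon bond, of the stretching of the three forming and breaking bonds in the imaginary mode, C2-C7 makes up 1%.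

The question now turns to energy. Barriers are counted from the complex of the two partners; unless something else is named they are given in electronic energy, in the gas phase, at ωB97M-V/def2-TZVP//B3LYP-D3(BJ)/def2-SVP. The energy balance of the step stands at a -16.9 kcal/mol reaction energy in electronic energy between the minima at the two ends of the path at ωB97M-V/def2-TZVP//B3LYP-D3(BJ)/def2-SVP in the gas phase. The height of the saddle point comes out as a 53.6 kcal/mol barrier in electronic energy above the complex of the two partners at ωB97M-V/def2-TZVP//B3LYP-D3(BJ)/def2-SVP in the gas phase. The blind forecast of 36.0 kcal/mol for the barrier in electronic energy above the complex of the two partners at ωB97M-V/def2-TZVP//B3LYP-D3(BJ)/def2-SVP in the gas phase lies 17.6 kcal/mol under the calculated value.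

The geometry of the hydrogen transfer comes next. On the nitrogen side, the path closes on an N4-H8 distance of 1.01 Å at the product end of the path, and the optimised saddle point has an N4-H8 distance of 1.36 Å at the transition state. The forecast of 1.35 Å for N4-H8 is 0.01 Å shorter than the calculated value and counts as a hit. The bond to carbon starts from a C8-H8 distance of 1.11 Å at the reactant end of the path and stands at a C8-H8 distance of 1.33 Å at the transition state. The forecast of 1.35 Å for C8-H8 is 0.02 Å longer than the calculated value and counts as a hit. The carbon-carbon contact is set by the calculation at a C2-C7 distance of 2.03 Å, against a C2-C7 distance of 1.56 Å at the product end of the path.

Bond orders give a second view of the same structure. By bond order is meant the Wiberg bond order in the IAO basis, by charge the IAO charge, at B3LYP-D3(BJ)/def2-SVP. The structure carries C2-C7 with a bond order of 0.37 at the transition state, N4-H8 with a bond order of 0.40 and C8-H8 with a bond order of 0.47. The bonds that change order show C2-C3 with a bond order of 1.28, C3-C8 with a bond order of 1.29 and C7-N4 with a bond order of 1.59.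

Charge is the next quantity to examine. Across the pair, partner A has given up 0.21 e of charge at the transition state, and partner B has taken up 0.21 e of charge at the transition state. The travelling hydrogen starts with a charge of 0.12 e on H8 at the reactant end of the path and reaches a charge of 0.22 e on H8 at the transition state. On the frontier orbitals, the gap from the HOMO of partner B to the LUMO of partner A at B3LYP-D3(BJ)/def2-SVP, 7.5 eV, is larger than the gap from the HOMO of partner A to the LUMO of partner B at B3LYP-D3(BJ)/def2-SVP, 6.0 eV.

What remains is the distance covered by each bond. C2-C7 has covered 42% of the way to its product bond order at the transition state, and N4-H8 has covered 46% of the way to its product bond order. For the bond being broken, C8-H8 has covered 50% of the way to its product bond order. At the transition state, N4-H8 and C2-C7 are about equally far along, and C8-H8 and N4-H8 are about equally far along at the transition state. The three forming and breaking bonds have made 46% of their change in bond order on average at the transition state. On the position of the saddle point along the path, the blind forecast that the transition state would be central holds: this is a central transition state.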